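`CC[C:8](C)=[N+:2]=[N-:6].O=[N+]([O-])[CH:4]=[CH2:7]`

Look at the two structures with me. On seeing them, the forecaster thought of one pairing in which one molecule would donate electrons and the other would accept them. The forecaster reasoned that the ethyl and methyl groups on C8 would push electron density into that carbon. It reasoned that the nitro group would pull density out of the alkene, so that C7 would be the site short of electrons. C8-C7 was therefore expected to be moderately advanced at the saddle point. What of the other new bond? The forecaster argued that N6-C4 would stay long, since C4 was thought to be electronically saturated and shielded by the nitro group next to it. In the forecaster's view, the nitrogen end should also be the poorer nucleophile. A donor and acceptor match of this kind should give a low barrier, the forecaster thought. It reasoned that the quaternary centre growing at C8 would add some cost, so that the barrier should stop short of vanishing. With a low barrier and long distances on both new bonds, the transition state was expected to lie early.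

Now let us name things properly: partner A is `CC[C:8](C)=[N+:2]=[N-:6]`, which bears N2, N6 and C8, and partner B is `[CH2:7]=[CH:4][N+](=O)[O-]`, which bears C4 and C7. You can read the bookkeeping off the drawings. C8-C7 forms and N6-C4 forms, and a five-membered ring with a nitrogen-nitrogen double bond results. The alkene bond C7-C4 drops to a single bond, and so does C8-N2.

Where do the atoms stand at the saddle point? The optimised structure has a C8-C7 distance of 2.16 Å at the transition state. The forecast of 2.20 Å for C8-C7 came out 0.04 Å too long, which counts as a hit. Turn next to the nitrogen end, where you find an N6-C4 distance of 2.47 Å. For this contact, the forecast of 2.75 Å for N6-C4 came out 0.28 Å too long. For scale, the finished ring shows a C8-C7 distance of 1.55 Å at the product end of the path and an N6-C4 distance of 1.50 Å.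

How far have the bonds come electronically? A word on definitions before you read on: charges are IAO charges and bond orders are Wiberg bond orders in the IAO basis, at B3LYP-D3(BJ)/def2-SVP. By that measure C8-C7 has covered 36% of the way to its product bond order at the transition state, and N6-C4 has covered 18% of the way to its product bond order. The vibration that carries the system over the saddle point has a single imaginary frequency of 339i cm-1, and in it C8-C7 makes up 66% of the stretching of the two forming bonds in the imaginary mode. Averaging over the pair, the two forming bonds have made 27% of their change in bond order on average at the transition state. On the position of the saddle point along the path, the blind forecast that the transition state would be early holds: this is an early transition state.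

Do electrons move between the molecules? In the calculation partner A has given up 0.25 e of charge at the transition state, and partner B has taken up 0.25 e of charge at the transition state. The frontier orbitals can be set beside this: the gap from the HOMO of partner B to the LUMO of partner A at B3LYP-D3(BJ)/def2-SVP, 7.2 eV, is larger than the gap from the HOMO of partner A to the LUMO of partner B at B3LYP-D3(BJ)/def2-SVP, 2.7 eV.

That leaves the height of the climb. You need the convention before any energy: what follows is electronic energy at ωB97M-V/def2-TZVP on geometries from B3LYP-D3(BJ)/def2-SVP in the gas phase wherever nothing else is named, with each barrier counted from the complex of the two partners. The path ends with a reaction energy of -37.6 kcal/mol in electronic energy between the minima at the two ends of the path at ωB97M-V/def2-TZVP//B3LYP-D3(BJ)/def2-SVP in the gas phase. How high is the saddle point? The calculation finds a 6.9 kcal/mol barrier in electronic energy above the complex of the two partners at ωB97M-V/def2-TZVP//B3LYP-D3(BJ)/def2-SVP in the gas phase. As to that number, the blind forecast of 7.0 kcal/mol for the barrier in electronic energy above the complex of the two partners at ωB97M-V/def2-TZVP//B3LYP-D3(BJ)/def2-SVP in the gas phase came out 0.1 kcal/mol too high, which counts as a hit.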